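`COC(=O)[C:5]#[N+:6][N-:2]C.FC(F)(F)[C:3]#[CH:8]`

The ring to keep an eye on has five atoms: C5, N6 and N2 come from one molecule, C3 and C8 from the other, in `COC(=O)[C:5]#[N+:6][N-:2]C.FC(F)(F)[C:3]#[CH:8]>>COC(=O)[c:5]1[n:6][n:2](C)[cH:8][c:3]1C(F)(F)F`. As drawn, from left to right, this step is a 1,3-dipolar cycloaddition of a nitrile imine to an alkyne.

Left side, first molecule: `C[N-:2][N+:6]#[C:5]C(=O)OC`, an open chain with the reacting atoms C5, N6 and N2 in a row. As drawn, C5-N6 is a triple bond, the formal plus charge is on N6, and the formal minus charge is on N2. Left side, second molecule: `[CH:8]#[C:3]C(F)(F)F`, a small alkyne whose triple bond is C3-C8. Right side: one molecule, `COC(=O)c1nn(C)cc1C(F)(F)F`, with the five atoms closed into a ring and no formal charges drawn anywhere.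

Two bonds are new on the product side. C5-C3 forms, and it links the carbon carrying the ester group to the carbon carrying the trifluoromethyl group. N2-C8 forms as well, and it links the nitrogen carrying the methyl group to the alkyne carbon carrying the hydrogen. Note for later: no bond between the labelled atoms is gone outright in the drawing. C5-N6 drops to a double bond, and C3-C8 drops to a double bond, with both atom pairs staying bonded inside the ring.

In this class two molecules become one; energies, geometries and harmonic frequencies alike come from B3LYP-D3(BJ)/def2-SVP, gas phase; both reaction energies are taken between the separate, relaxed molecules of the two sides, the reactant side's energy being taken off the product side's. This step's reaction energy: -119.4 kcal/mol in electronic energy, -113.8 kcal/mol with zero-point energy; the correction is +5.6 kcal/mol. Every vibration keeps some energy even at absolute zero, its zero-point energy; where two molecules join, part of their translation and rotation turns into new vibrations, which add to the product side's zero-point energy. Across all classes, over 22,029 computed steps in which two molecules become one (none larger than 28 non-hydrogen atoms), the corrections have their median at +4.5 kcal/mol; +3.4 kcal/mol to +5.6 kcal/mol holds four in five; without a class to go by, the estimate is the electronic reaction energy plus 4.5 kcal/mol, give or take 1.1 kcal/mol. That count is mostly of cycloadditions, though, and a whole class of any kind can lie outside its margin. In this class by itself 384 steps are counted: a median correction of +5.8 kcal/mol, with four in five from +5.3 kcal/mol to +7.0 kcal/mol; the step told here stands inside that range. On a further step of the class the estimate of the reaction energy with zero-point energy is its electronic reaction energy plus 5.8 kcal/mol, give or take 1.2 kcal/mol, that range's farthest reach from its median; it is the correction's spread that the margin measures: how accurate the reaction energy is at this level is another matter. On this step, by the count of molecules alone, -119.4 kcal/mol plus 4.5 kcal/mol gives -114.9 kcal/mol, 1.1 kcal/mol from the computed -113.8 kcal/mol: inside the count's margin of 1.1 kcal/mol. With the class known, -119.4 kcal/mol plus 5.8 kcal/mol comes to -113.6 kcal/mol, which leaves 0.2 kcal/mol to the computed -113.8 kcal/mol, inside the class's margin of 1.2 kcal/mol; here the class's rule comes nearer.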